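`C=CC[N+:6](=[CH2:8])[O-:5].COC[C:7]#[CH:4]>>C=CC[N:6]1[CH2:8][C:7](COC)=[CH:4][O:5]1`

`C=CC[N+:6](=[CH2:8])[O-:5].C[C:7]#[CH:4]>>C=CC[N:6]1[CH2:8][C:7](C)=[CH:4][O:5]1`

As drawn, from left to right, either reaction is a 1,3-dipolar cycloaddition of a nitrone to an alkyne.

The single change between the two structures is the group on C7 of the alkyne: a methoxymethyl group in the methoxymethyl member, a methyl group in the methyl member. C7 is one of the two alkyne carbons and gains a bond in the reaction; the changed group sits directly on this reacting atom. The other alkyne carbon, C4, carries a hydrogen. Both members share the nitrone: N6 bears a formal positive charge and holds an allyl group, a double bond to the methylene carbon C8 and a single bond to O5, which bears a formal negative charge. Two bonds form in each reaction: C8-C7 links the methylene carbon to the substituted alkyne carbon, and O5-C4 links the oxygen to the alkyne carbon that carries the hydrogen. No bond breaks as drawn. C8-N6 drops to a single bond, and C7-C4 drops to a double bond. The double bond of the allyl group takes no part. Each product is a neutral five-membered ring of O5, N6, C8, C7 and C4, with a double bond between C7 and C4, the allyl group on N6 and the changed group on C7.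

A gap is called only where it is larger than 1.0 kcal/mol; both kinds of energy are asked on one set of geometries, optimised at B3LYP-D3(BJ)/def2-SVP, with the harmonic frequencies from there; the level and the medium stay the same throughout: B3LYP-D3(BJ)/def2-SVP, in the gas phase; the zero of both barriers is the separated molecules; a zero-point-corrected energy holds the electronic energy and the zero-point energy of the harmonic vibrations. The barriers in electronic energy are 5.4 kcal/mol for the methoxymethyl member and 10.3 kcal/mol for the methyl member; between the two lies a gap of 4.9 kcal/mol, the methoxymethyl member being the lower. In the zero-point-corrected energy the barrier is 6.8 kcal/mol for the methoxymethyl member and 11.7 kcal/mol for the methyl member: the methoxymethyl member has the lower one, by 4.9 kcal/mol. The barriers move by +1.4 kcal/mol for the methoxymethyl member and by +1.4 kcal/mol for the methyl member between electronic energy and the zero-point-corrected energy: taken as the methyl member's barrier less the methoxymethyl member's, the gap is +4.9 kcal/mol before the change and after, no move to the tenth. For the 266 pairs counted in this class, which 274 reactions make up, 1.2 kcal/mol is the median size of a barrier's move and 0.1 kcal/mol that of a gap's; eight of ten gaps move by 0.3 kcal/mol or less; where the gap is called in electronic energy, in 183 pairs, the order holds in the zero-point-corrected energy in 178, turns in none and is too close to call in 5; this pair is among those counted. As for a further pair of this class, carry the gap over from electronic energy to the zero-point-corrected energy unchanged and allow 0.3 kcal/mol, which covers eight cases of ten; a single barrier is another matter: its median move, 1.2 kcal/mol, is at least twice the gap's, 0.1 kcal/mol; what is counted is how the change of the kind of energy carries through a pair, not the error of the harmonic treatment. Here the gap moves by 0.0 kcal/mol and so lies within the 0.3 kcal/mol that eight of ten keep; and the order stands: the lower barrier is the methoxymethyl member's in electronic energy and in the zero-point-corrected energy.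

How often such an estimate holds was counted on some computed cases of the class; for further cases it may hold less often.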